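The ring of atoms in which the bonds change can be read straight from the reaction as drawn: `Fc1ccc([C:2]#[N+:9][O-:6])cc1.CC/[CH:1]=[CH:5]/C=O>>CC[C@@H:1]1[O:6][N:9]=[C:2](c2ccc(F)cc2)[C@H:5]1C=O`. As drawn, from left to right, this step is a 1,3-dipolar cycloaddition of a nitrile oxide to an alkene. At the saddle point the reacting atoms form a ring of five: C2, N9 and O6 from one molecule, C1 and C5 from the other. In this transition state the aldehyde's carbonyl group is s-trans to the reacting C1-C5 double bond.

The nitrile oxide is `Fc1ccc([C:2]#[N+:9][O-:6])cc1`. Its three reacting atoms are joined in the order C2, N9, O6. C2 and N9 share a triple bond, N9 carries a formal positive charge, and O6 is singly bonded to N9 and carries a formal negative charge. C2 bears a benzene ring, and that ring has a fluorine para to the point where C2 is attached. O6 bears nothing beyond N9.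

The alkene is `CC/[CH:1]=[CH:5]/C=O`. C1 and C5 share a double bond, drawn trans. C1 bears an ethyl group and a hydrogen. C5 bears an aldehyde group and a hydrogen.

Two bonds form. C2-C5 joins the carbon of the nitrile oxide to the alkene carbon that holds the aldehyde group. O6-C1 joins the oxygen to the alkene carbon that holds the ethyl group. C2-N9 drops to a double bond, and C5-C1 drops to a single bond. The aldehyde group, the ethyl group and the fluorinated benzene ring stay on their atoms, unchanged as drawn.

What is new in the product, `CC[C@@H:1]1[O:6][N:9]=[C:2](c2ccc(F)cc2)[C@H:5]1C=O`, is a ring of five atoms with no formal charges. C1 now bears oxygen, and C5 now bears the carbon of the former nitrile oxide. Both are drawn as stereocentres.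

Both barriers count from the separated molecules, at B3LYP-D3(BJ)/def2-SVP, with geometries and harmonic frequencies of that level, as ideal gases at 298.15 K and 1 atm each; in this class two molecules meet at the saddle point. A Gibbs free energy of activation adds to the electronic barrier the changes in zero-point energy, thermal enthalpy and, times minus the temperature, entropy. 5.5 kcal/mol in electronic energy, 19.1 kcal/mol in free energy: a correction of +13.6 kcal/mol. The entropy term alone comes to +13.0 kcal/mol: at the saddle point two molecules move as one unit, and free motion has turned into vibration. In the 1,460 reactions counted for this class the median correction is +13.2 kcal/mol, four in five from +11.6 kcal/mol to +14.5 kcal/mol; here it lies inside that range. What to try on a further reaction of the class: add 13.2 kcal/mol, allow a margin of 1.6 kcal/mol; at least four cases in five stayed inside that. 5.5 kcal/mol plus 13.2 kcal/mol makes 18.7 kcal/mol; computed: 19.1 kcal/mol; the gap, 0.4 kcal/mol, lies inside the margin.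

How often such an estimate holds was counted on some computed cases of the class; for further cases it may hold less often.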